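`C/[C:7](O)=[C:1](/N)[C:2](O)=[O:5]`

A: Start with the ring of four atoms in which the bonds change: C7, C1, C2 and O5. In the reactant `C/[C:7](O)=[C:1](/N)[C:2](O)=[O:5]` three of its sides already exist. C7 is joined to C1 by a double bond, C1 to C2 by a single bond, and C2 to O5 by the double bond of the acid group.

B: And the fourth side?

A: That is C7-O5, the new bond that closes the ring. The product is `C[C:7]1(O)[O:5][C:2](O)=[C:1]1N`, a four-membered ring with one oxygen in it.

B: What sits on the ring atoms?

A: C7 bears a methyl group and a hydroxyl group, C1 bears the amino group, and C2 keeps its own hydroxyl group. None of these groups is touched as drawn.

B: Then the other three sides must shift as well.

A: Yes. C1-C7 drops to a single bond. C2-C1 rises to a double bond. C2-O5 drops to a single bond.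

B: So one bond forms and three change their order. My questions are these. How long is C7-O5 where the bond changes set in, and what is the energy there? Where on the path does the transition state lie? How high is the barrier?

A: Two conventions, so that the numbers can be read. On energies, what follows is electronic energy at B3LYP-D3(BJ)/def2-SVP in the gas phase wherever nothing else is named, with each barrier counted from the minimum at the reactant end of the path. On bonds, by bond order is meant the Wiberg bond order in the IAO basis, by charge the IAO charge.

B: Good. Take me to the start of the stretch and look at the distance between C7 and the carbonyl oxygen O5.

A: The calculation gives this much for the open side of the ring: 2% into the stretch of the path in which the bonds change, the electronic energy at B3LYP-D3(BJ)/def2-SVP in the gas phase stands at 42.4 kcal/mol above the minimum at the reactant end of the path; C7-O5 is 2.41 Å long (bond order 0.08).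

B: Next I want a point near the middle of the stretch, again with the eye on the closing side of the ring.

A: There, 52% into that stretch the energy stands at 55.4 kcal/mol; C7-O5 is 2.04 Å long (bond order 0.33).

B: Where is the top of the path?

A: According to the calculation, the transition state comes at 62% of the stretch of the path in which the bonds change.

B: Does the path pause anywhere between the two ends?

A: By the calculation, the path has a single stage.

B: And the height of the saddle point itself?

A: The calculation gives a barrier of 55.9 kcal/mol in electronic energy above the minimum at the reactant end of the path at B3LYP-D3(BJ)/def2-SVP in the gas phase.

B: Is there a second opinion?

A: There is, and it gives a barrier of 51.6 kcal/mol in electronic energy above the minimum at the reactant end of the path at ωB97M-V/def2-TZVP//B3LYP-D3(BJ)/def2-SVP in the gas phase.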